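`C/[C:2]([C:7](=[O:1])[NH:5]C)=[CH:9]/O`

The question is what replacing the methyl group on C2 of `C[NH:5][C:7](=[O:1])/[C:2](C)=[CH:9]\O` by the amino group of `C[NH:5][C:7](=[O:1])/[C:2](N)=[CH:9]\O` does to the barrier of the step that moves N5 from C7 to C9.

Both reactants carry a hydroxyl group on C9 and a carbonyl group on C7, and C7 also bears N5, which holds a methyl group and one hydrogen. C2 is bonded to C7 and, by a double bond, to C9. In both members N5-C9 forms and N5-C7 breaks, while C2-C9 drops to a single bond and C7-C2 rises to a double bond. The products are the ketenes `C[NH:5][CH:9](O)[C:2](C)=[C:7]=[O:1]` and `C[NH:5][C@H:9](O)[C:2](N)=[C:7]=[O:1]`. The one change is the group on C2, methyl or amino. No bond to C2 forms or breaks, and C2 stands next to C7 and C9, the two atoms at which N5 changes partner.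

From the structures one would expect the amino group to give little direct help at the transition state, because C2 should carry little of the developing positive charge. The forecaster mistakenly reasoned that the lone pair of the amino group would conjugate through C2 into the carbonyl at C7 and stabilise the reactant strongly, but that lone pair delocalises onto C9 and is only cross-conjugated with the carbonyl. On the forecaster's premise, leaving that delocalised reactant should cost extra energy that the methyl member would escape. The forecaster argued that donation from the amino group would raise the electron density at C9 and make C9 a less willing target for N5. The methyl group was expected to leave the reactant unexceptional. The forecaster concluded that the methyl member would have the lower barrier, and it guessed the size of the gap as well.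

Energies are given in electronic energy at ωB97M-V/def2-TZVP//B3LYP-D3(BJ)/def2-SVP in the gas phase, unless something else is named, and a barrier is counted from the minimum at the reactant end of the path. On the order of the two members, the blind forecast that the methyl member would have the lower barrier holds: the barrier in electronic energy above the minimum at the reactant end of the path at ωB97M-V/def2-TZVP//B3LYP-D3(BJ)/def2-SVP in the gas phase for the methyl member, 54.2 kcal/mol, is lower than that for the amino member, 56.0 kcal/mol. The blind forecast of 4.0 kcal/mol for the gap by which the methyl member would lie below the other, both barriers taken in electronic energy above the minimum at the reactant end of the path at ωB97M-V/def2-TZVP//B3LYP-D3(BJ)/def2-SVP in the gas phase, came out 2.2 kcal/mol too large. From the methyl member to the amino member, the barrier in electronic energy above the minimum at the reactant end of the path at ωB97M-V/def2-TZVP//B3LYP-D3(BJ)/def2-SVP in the gas phase of the amino member lies 1.8 kcal/mol above that of the methyl member.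

Now the two transition states, one bond at a time. Bond orders are Wiberg bond orders in the IAO basis, at B3LYP-D3(BJ)/def2-SVP. The group on C2 stands next to C9, where the new bond closes. The bond to ask about next is N5-C9. N5-C9 at the transition state of the methyl member, 2.08 Å, is longer than that bond at the transition state of the amino member, 2.04 Å. The bond that breaks, N5-C7, comes in when each member is read on its own. N5-C7 at the transition state of the methyl member, 1.52 Å, is shorter than N5-C9, 2.08 Å. N5-C9 at the transition state of the amino member, 2.04 Å, is longer than N5-C7, 1.52 Å. Progress along each bond is a separate question from length: at the transition state of the methyl member, N5-C7 is less advanced than N5-C9, and N5-C9 is further along than N5-C7 at the transition state of the amino member. For the remaining measures, the two members are about the same in the N5-C7 distance, the mean share of their change in bond order that the two forming and breaking bonds have made and the synchronicity, all at the transition state. Along the path, the transition state is early in both members.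

At the product end, the reaction energy in electronic energy between the minima at the two ends of the path at ωB97M-V/def2-TZVP//B3LYP-D3(BJ)/def2-SVP in the gas phase for the amino member, 26.9 kcal/mol, is higher than that for the methyl member, 24.5 kcal/mol.

One further energy stands for each member. The methyl member has a 54.2 kcal/mol barrier in electronic energy above the minimum at the reactant end of the path at B3LYP-D3(BJ)/def2-SVP in the gas phase for the methyl member. The amino member has a 55.6 kcal/mol barrier in electronic energy above the minimum at the reactant end of the path at B3LYP-D3(BJ)/def2-SVP in the gas phase for the amino member.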